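`Fc1c(F)c(F)c([N:3]=[N+:2]=[N-:4])c(F)c1F.C[CH:5]=[CH2:1]`

The ring in which the bonds change has five atoms, N3, N2, N4, C1 and C5, all of them labelled in the reaction as drawn: `Fc1c(F)c(F)c([N:3]=[N+:2]=[N-:4])c(F)c1F.C[CH:5]=[CH2:1]>>C[C@@H:5]1[N:3](c2c(F)c(F)c(F)c(F)c2F)[N:2]=[N:4][CH2:1]1`. The step drawn here, read from left to right, is a 1,3-dipolar cycloaddition of an azide to an alkene. In the azide, N3 is the nitrogen attached to the ring of six carbons, and that ring carries five fluorine atoms. N2 is the central nitrogen, with a formal positive charge, and N4 is the terminal nitrogen, with a formal negative charge. In the alkene, C5 is the carbon of the double bond that bears the methyl group and one hydrogen, and C1 is the methylene end. Two bonds form, N3-C5 and N4-C1. Each of them joins an outer nitrogen of the azide to a carbon of the alkene, so the drawn product holds a five-membered ring of three nitrogens and two carbons. In that ring N3 keeps its fluorinated substituent and is joined to C5. C5 keeps the methyl group and becomes a stereocentre, and C1 is a methylene group lying between C5 and N4. As drawn, N3-N2 drops to a single bond and C5-C1 drops to a single bond. The drawing of the product has a double bond between N2 and N4 and carries no formal charges. Following these atoms along the path calls for two conventions. The setting, unless another is named: electronic energy, B3LYP-D3(BJ)/def2-SVP, the gas phase, with a barrier measured from the complex of the two partners. In addition, the bond orders are of Wiberg's kind, in the IAO basis. Along the path, the pairs to watch are N3 with C5 and N4 with C1: at 1% of the stretch of the path in which the bonds change, the electronic energy at B3LYP-D3(BJ)/def2-SVP in the gas phase is 9.4 kcal/mol above the complex of the two partners, with N3-C5 at 2.57 Å (bond order 0.05), N4-C1 at 2.63 Å (0.05). Where does the transition state lie? The transition state is reached at 44% of the stretch of the path in which the bonds change. How high does it stand? The calculation finds a 17.6 kcal/mol barrier in electronic energy above the complex of the two partners at B3LYP-D3(BJ)/def2-SVP in the gas phase, and beside it stands a 22.2 kcal/mol barrier in electronic energy above the complex of the two partners at ωB97M-V/def2-TZVP//B3LYP-D3(BJ)/def2-SVP in the gas phase. Is this transition state early or late? Early or late is judged here by the bond orders: on average the two forming bonds have come 34% of their way at the transition state (early under 40%, late over 60%), which makes it early; the place on the way, in per cent of the stretch, is a second measure. Along the path the bonds change in one stage. How long are N3-C5 and N4-C1 near the close of the stretch? At 97% of the stretch of the path in which the bonds change, the electronic energy at B3LYP-D3(BJ)/def2-SVP in the gas phase is 10.8 kcal/mol below the complex of the two partners, with N3-C5 at 1.66 Å (bond order 0.84), N4-C1 at 1.51 Å (0.97). The point at 97% of that stretch is not the path's end: its energy stands 10.4 kcal/mol above the minimum at the product end of the path. For the step as a whole, the calculation gives a reaction energy of -21.2 kcal/mol in electronic energy between the minima at the two ends of the path at B3LYP-D3(BJ)/def2-SVP in the gas phase.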